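Notes to self on one saddle point at several levels. What sits where, from the drawing: `CC(C)C[C:10]#[N+:7][N-:1][CH:8]=[C:9](C)[CH3:5]>>CC(C)C/[CH:10]=[N:7]/[N:1]=[CH:8]\[C:9](C)=[CH2:5]`.

On the left, C10 is the nitrile carbon. It carries a branched four-carbon alkyl chain and is drawn triple to N7, which has the formal plus charge. N7 is joined to N1, which has the formal minus charge, and N1 carries the vinyl group. C8 is the vinyl carbon on N1 and has one hydrogen; C9 is the other vinyl carbon, double to C8. C9 carries two methyl groups, and C5 is the carbon of one of them, with H5 on it.

On the right, the former H5 sits on C10, so H5-C10 is a new bond and H5-C5 is lost: one bond forms and one breaks. C5-C9 rises to a double bond. C8-N1 rises to a double bond. C9-C8 drops to a single bond. N7-C10 is drawn triple on the left and double on the right. The right side carries no formal charges.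

The step drawn here, read from left to right, is a [1,6] shift of hydrogen from a methyl group, cis to the dipole on the far carbon of the vinyl group, to the nitrile carbon of an N-vinyl nitrile imine, giving an azine. This shift is one of two rival steps of this nitrile imine, and this calculation does not show it to beat the other, ring closure to a 4H-pyrazole.

The saddle point and the minima on both sides were optimised at B3LYP-D3(BJ)/def2-SVP, and every other level here is a single point on those structures. Three things are open. How high is the saddle point above the reactant? What does each of the other levels do to that barrier? Where does the product lie relative to the reactant at each level?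

Convention for these notes: unless something else is named, barriers are counted from the reactant at its lowest located minimum and given in electronic energy, in the gas phase, at B3LYP-D3(BJ)/def2-SVP.

Shifts go down first, barriers after them. Two of the other levels share a basis set, and I take that pair one at a time. With B3LYP-D3(BJ)/def2-SVP as the reference, B3LYP/6-31G(d)//B3LYP-D3(BJ)/def2-SVP gives a barrier, counted from the reactant at its lowest located minimum, that is 1.9 kcal/mol higher, in electronic energy in the gas phase. For the second of the pair, with B3LYP-D3(BJ)/def2-SVP as the reference, B3LYP-D3(BJ)/6-31G(d)//B3LYP-D3(BJ)/def2-SVP moves the barrier, counted from the reactant at its lowest located minimum, by no more than 1.0 kcal/mol, in electronic energy in the gas phase: the two values count as about the same.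

Next comes the remaining pair, which shares a different basis set. With B3LYP-D3(BJ)/def2-SVP as the reference, M06-2X/def2-TZVP//B3LYP-D3(BJ)/def2-SVP gives a barrier, counted from the reactant at its lowest located minimum, that is 3.1 kcal/mol higher, in electronic energy in the gas phase. For the last of the levels, with B3LYP-D3(BJ)/def2-SVP as the reference, ωB97M-V/def2-TZVP//B3LYP-D3(BJ)/def2-SVP gives a barrier, counted from the reactant at its lowest located minimum, that is 1.2 kcal/mol higher, in electronic energy in the gas phase.

Now the barriers themselves, with the reference in front and then the same order of levels: one set of structures, the saddle point and the minima on both sides as optimised at B3LYP-D3(BJ)/def2-SVP, gives a barrier in electronic energy above the reactant at its lowest located minimum in the gas phase of 25.6 kcal/mol at B3LYP-D3(BJ)/def2-SVP, 27.5 kcal/mol at B3LYP/6-31G(d), 24.6 kcal/mol at B3LYP-D3(BJ)/6-31G(d), 28.7 kcal/mol at M06-2X/def2-TZVP and 26.8 kcal/mol at ωB97M-V/def2-TZVP.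

Reaction energies get their own paragraph, in the same order. The reference level has a -16.9 kcal/mol reaction energy in electronic energy between the reactant and the product, each at its lowest located minimum at B3LYP-D3(BJ)/def2-SVP in the gas phase. The first pair shows a -18.7 kcal/mol reaction energy in electronic energy between the reactant and the product, each at its lowest located minimum at B3LYP/6-31G(d)//B3LYP-D3(BJ)/def2-SVP in the gas phase, and then a -19.2 kcal/mol reaction energy in electronic energy between the reactant and the product, each at its lowest located minimum at B3LYP-D3(BJ)/6-31G(d)//B3LYP-D3(BJ)/def2-SVP in the gas phase. The remaining pair opens with a -19.9 kcal/mol reaction energy in electronic energy between the reactant and the product, each at its lowest located minimum at M06-2X/def2-TZVP//B3LYP-D3(BJ)/def2-SVP in the gas phase. The notes close on a -23.1 kcal/mol reaction energy in electronic energy between the reactant and the product, each at its lowest located minimum at ωB97M-V/def2-TZVP//B3LYP-D3(BJ)/def2-SVP in the gas phase.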